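The forecaster thought first of a four-centre exchange between two molecules. It reasoned that the four reacting atoms would have to close a small ring. It argued that an exchange of this kind would find no favourable match of orbital phases, so the barrier should be high.

What can be read off the drawings themselves? The reactants are `CC(N)[CH:1]=[CH2:9]` and `C=[CH:6][O:8]N`, and the single product is `C=[CH:6][CH:1](C(C)N)[CH2:9][O:8]N`. C1 carries the aminoethyl group and C9 is the methylene end of that alkene. C6 is bonded to O8, and O8 bears an amino group. Between reactants and product C1-C6 forms, C9-O8 forms and C6-O8 breaks. C1-C9 drops to a single bond. The reacting atoms C1, C6, O8 and C9 make up a ring of four atoms at the transition state.

What help did the forecaster see in the groups? It reasoned that the aminooxy oxygen would be a fair leaving group from C6 and a fair nucleophile toward C9. It thought that the aminoethyl group on C1 could steady some charge there, but it judged that neither group should bring the barrier down by much.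

Where would the saddle point lie between the two sides? The forecaster reasoned that one carbon-carbon and one carbon-oxygen bond are exchanged on each side, so the energy balance should be near zero. It concluded that the transition state would be central.

And the two forming bonds? The forecaster expected C1-C6 to be the longer of the two at the transition state. It reasoned that carbon-carbon bonds should form later in such exchanges and that C1 would be the harder carbon to reach. It expected C9-O8 to be somewhat more advanced, since it pictured the oxygen as already partly released from C6 and C9 as open.

The energies are electronic energies at B3LYP-D3/TZVP in the gas phase, each side as the set optimised it, each molecule on its own: the energies and the saddle point come from the RGD1 data set, which assigned the saddle point to this reaction with a trained classifier and reports no path followed from it at a DFT level. Ours are the bond orders (Wiberg, IAO basis) and the IAO charges, at B3LYP-D3(BJ)/def2-SVP on the set's geometries.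

How long is the new carbon-carbon bond in the ring? The optimised saddle point has C1-C6 at 1.77 Å at the transition state, with a bond order of 0.68 for C1-C6. On this distance, the forecast of 2.20 Å for C1-C6 is 0.43 Å longer than the calculated value.

How long is the new carbon-oxygen bond? In the same structure the calculation finds C9-O8 at 1.95 Å, with a bond order of 0.41 for C9-O8. The forecast of 2.05 Å for C9-O8 is 0.10 Å longer than the calculated value and counts as a hit. The guess that C1-C6 would be the longer of the two forming bonds does not hold.

What of the bond that breaks, and of the alkene bond? The ring also holds C6-O8 at 1.61 Å and a bond order of 1.23 for C1-C9.

How far has each bond changed at the saddle point? By shares of bond order, C1-C6 stands at 68% of its change in bond order, and C9-O8 stands at 43% of its change in bond order. The guess that C9-O8 would be the more advanced of the two does not hold. For the breaking bond, C6-O8 stands at 37% of its change in bond order. On average the three forming and breaking bonds stand at 49% of their change in bond order. As to where that puts the saddle point: the blind forecast that the transition state would be central holds: this is a central transition state.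

How do the two sides compare in energy? The step comes with a -16.5 kcal/mol reaction energy. At this level, the step runs further downhill from the separate reactants than the near-zero balance that the forecaster expected. The way back has a reverse barrier of 80.6 kcal/mol above the product.

How high is the climb? The forward direction meets a barrier of 64.1 kcal/mol above the separate reactants. Against that height, the blind forecast of 47.0 kcal/mol for the barrier lies 17.1 kcal/mol under the calculated value.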